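`C=C[N:5]=[N+:9]=[N-:4].FC(F)(F)C[C:1]#[CH:6]>>C=C[n:5]1[n:9][n:4][cH:6][c:1]1CC(F)(F)F`

`C=C[N:5]=[N+:9]=[N-:4].CC(=O)OCC[C:1]#[CH:6]>>C=C[n:5]1[n:9][n:4][cH:6][c:1]1CCOC(C)=O`

Each of the two reactions drawn here, read from left to right, is a 1,3-dipolar cycloaddition of an azide to an alkyne.

In both the trifluoromethyl member and the acetoxymethyl member, the azide is the same vinyl azide: a vinyl group on N5, N9 in the middle of the three-nitrogen chain, N4 at its open end. The alkyne has the same reacting end in both: it is a terminal alkyne, with C6 carrying the hydrogen and C1 carrying a methylene. Two bonds form, N5-C1 and N4-C6, and nothing breaks off: every atom of both starting molecules ends up in the product. The alkyne's C1-C6 stays on as a ring bond, and so does N9-N4 of the azide. The one change lies on that methylene. In the trifluoromethyl member it holds a trifluoromethyl group, a carbon with three fluorines. In the acetoxymethyl member it holds an acetoxymethyl group, a second methylene tied through oxygen to an acetyl group. Either group stands one atom away from C1, which gains a bond; the methylene between them is next to that carbon, and neither group sits on a reacting atom itself. Each product is a triazole, a five-membered ring of three nitrogens and two carbons. The vinyl group sits on one ring nitrogen, the side chain on the ring carbon beside it, and a hydrogen on the other ring carbon.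

The numbers compared are electronic energies in the gas phase; the two barriers have the same kind of zero: the separated molecules; the geometries come from B3LYP-D3(BJ)/def2-SVP for both levels; which barrier is the lower is said only for gaps over 1.0 kcal/mol.

At B3LYP/def2-SVP one finds a barrier of 19.1 kcal/mol for the trifluoromethyl member and of 17.3 kcal/mol for the acetoxymethyl member: the acetoxymethyl member has the lower barrier, by 1.8 kcal/mol.

The trifluoromethyl member comes to a barrier of 13.9 kcal/mol at B3LYP-D3(BJ)/def2-SVP, the acetoxymethyl member to one of 10.7 kcal/mol, a gap of 3.2 kcal/mol with the acetoxymethyl member as the lower.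

Going from B3LYP/def2-SVP to B3LYP-D3(BJ)/def2-SVP, the barrier of the trifluoromethyl member moves by -5.2 kcal/mol, that of the acetoxymethyl member by -6.6 kcal/mol; the gap between the two, counted as the acetoxymethyl member's barrier less the trifluoromethyl member's, changes from -1.8 kcal/mol to -3.2 kcal/mol, by 1.4 kcal/mol.

Among 420 counted pairs that 327 reactions of the class form, 6.4 kcal/mol is the median size of a barrier's move and 0.6 kcal/mol that of a gap's; eight of ten gaps move by 1.4 kcal/mol or less; where the gap is called at B3LYP/def2-SVP, in 213 pairs, the order holds at B3LYP-D3(BJ)/def2-SVP in 163, turns in 7 and is too close to call in 43; this pair is one of those counted.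

Turning to a further pair of the class, take the gap at B3LYP/def2-SVP as the estimate of the gap at B3LYP-D3(BJ)/def2-SVP, usually to within 1.4 kcal/mol; a barrier by itself moves by 6.4 kcal/mol in the median, at least twice as far as a gap (0.6 kcal/mol); these numbers leave aside how near either level comes to the truth.

Worked on this pair: a move of 1.4 kcal/mol, within the allowance of 1.4 kcal/mol; the acetoxymethyl member has the lower barrier at B3LYP/def2-SVP and at B3LYP-D3(BJ)/def2-SVP alike: the order holds.

How often such an estimate holds was counted on some computed cases of the class; for further cases it may hold less often.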